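Start with the drawn anion `CCS[C@:4]1([F:3])C=CC([N+](=O)[O-])=C[N-]1`. C4 is a ring carbon of a six-membered ring, and it carries both F3 and the ethylthio group through its sulfur. Right next to C4 sits the ring nitrogen with the formal negative charge, and the nitro group stands on the ring carbon across from C4. The whole step is `CCS[C@:4]1([F:3])C=CC([N+](=O)[O-])=C[N-]1>>CCS[c:4]1ccc([N+](=O)[O-])cn1.[F-:3]`. One bond has to go: C4-F3 breaks, and nothing new forms. C4 keeps its sulfur and both ring neighbours, the nitro group stays where it is, and fluoride leaves as a free anion.

As drawn, from left to right, this step is an elimination step of a nucleophilic aromatic substitution (the halide leaves the sigma complex).

From these structures alone, a forecaster looked for what would make the stretch of the carbon-fluorine bond easy or hard. The forecaster reasoned that the lone pair on the neighbouring ring nitrogen would push into the breaking bond and lower the barrier. It also argued that the polar medium would help the separating fluoride. Fluoride should be a poorer leaving group than the heavier halides, and the short, strong bond should keep the barrier from vanishing. The forecaster expected a strong release of energy as the ring was restored, so the bond would need only moderate stretching for the system to commit to products.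

Now the saddle point itself. By bond order is meant the Wiberg bond order in the IAO basis, by charge the IAO charge, at B3LYP-D3(BJ)/ma-def2-SVP (with p functions on hydrogen). The optimised structures have a C4-F3 distance of 1.45 Å at the reactant end of the path and a C4-F3 distance of 1.76 Å at the transition state. The forecast of 1.85 Å for C4-F3 came out 0.09 Å too long, which counts as a hit. At that same point the calculation shows a bond order of 0.41 for C4-F3, and C4-F3 has made 45% of its change in bond order. This is a central transition state.

The drawn products put a full negative charge on fluoride, so how far along is F3 at the saddle point? The computed charges are F3 with a charge of -0.39 e at the reactant end of the path and F3 with a charge of -0.63 e at the transition state. On the carbon side of the bond, the same two points give C4 with a charge of 0.30 e at the reactant end of the path and C4 with a charge of 0.21 e at the transition state.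

That leaves the question of how high the climb is. The setting, unless another is named: electronic energy, ωB97M-V/def2-TZVP//B3LYP-D3(BJ)/ma-def2-SVP (with p functions on hydrogen), a conductor-like polarizable continuum model of dimethyl sulfoxide, with a barrier measured from the reactant at its lowest located minimum; the geometries were optimised in that medium too. The calculation gives a barrier that comes to 4.5 kcal/mol in electronic energy above the reactant at its lowest located minimum at ωB97M-V/def2-TZVP//B3LYP-D3(BJ)/ma-def2-SVP (with p functions on hydrogen) in a conductor-like polarizable continuum model of dimethyl sulfoxide. The blind forecast of 9.0 kcal/mol for the barrier in electronic energy above the reactant at its lowest located minimum at ωB97M-V/def2-TZVP//B3LYP-D3(BJ)/ma-def2-SVP (with p functions on hydrogen) in a conductor-like polarizable continuum model of dimethyl sulfoxide came out 4.5 kcal/mol too high.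

And where does the step end? The two sides differ by a -1.0 kcal/mol reaction energy in electronic energy between the separate, relaxed molecules of the two sides at ωB97M-V/def2-TZVP//B3LYP-D3(BJ)/ma-def2-SVP (with p functions on hydrogen) in a conductor-like polarizable continuum model of dimethyl sulfoxide.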